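`[CH2:4]=[N+:3]=[N-:1].COC(=O)[C:6](SC)=[CH2:5]`

Five atoms make up the ring in which the bonds change: C4, N3 and N1 of one molecule, C5 and C6 of the other, as the labels mark them in `[CH2:4]=[N+:3]=[N-:1].COC(=O)[C:6](SC)=[CH2:5]>>COC(=O)[C@:6]1(SC)[CH2:4][N:3]=[N:1][CH2:5]1`. Diazomethane is a chain of three atoms. Its carbon C4 carries two hydrogens and is double-bonded to N3, which bears a formal positive charge; N3 is double-bonded in turn to the end nitrogen N1, which bears a formal negative charge. The other molecule is an alkene. Its C5 is a methylene end with two hydrogens. Its C6 carries no hydrogen but two groups: a methyl ester group, joined through its carbonyl carbon, and a methylthio group, joined through sulfur. Two bonds form: C4 joins C6 in the new bond C4-C6, and N1 joins C5 in the new bond N1-C5. C4-N3 drops to a single bond, and C6-C5 drops to a single bond. The product has a new ring of five atoms. In it N3 and N1 share a double bond and carry no formal charge, C4 and C5 are each a methylene, and C6 is a ring carbon with no hydrogen. This reaction's class has a card (a summary in numbers, counted over reactions of one class), which rests on 30 reactions of our own computing; each is, as drawn, a 1,3-dipolar cycloaddition of a diazo compound to an alkene; they all pair a diazo compound with 1,1-dicyanoethene, N-allylmaleimide, or a monosubstituted or 1,1-disubstituted alkene; for each the path counted is the one that bonds the substituted carbon of the alkene to the carbon end of the dipole. Measured from the separated molecules, every barrier here is an electronic energy at ωB97M-V/def2-TZVP//B3LYP-D3(BJ)/def2-SVP in the gas phase. Half of the card's barriers lie under 14.1 kcal/mol, half over it; the middle eight tenths reach from 9.1 kcal/mol to 20.5 kcal/mol. For a member left out, the estimate by the others' median lies 3.9 kcal/mol from its calculated barrier on the mean; it comes within two kcal/mol for 30% of the members. The other members' median gives this reaction 14.2 kcal/mol. 12.0 kcal/mol is the barrier from this reaction's own calculation. That lies inside the span of the card's middle eight tenths. By 2.2 kcal/mol the estimate is too high: a miss smaller than the card's mean error, 3.9 kcal/mol. At the saddle point, C4-C6 measures 2.26 Å to 2.42 Å in eight of ten of the card's reactions, 2.33 Å by the card's estimate and 2.27 Å in the calculation; N1-C5 measures 1.92 Å to 2.17 Å in eight of ten of the card's reactions, 2.09 Å by the card's estimate and 2.12 Å in the calculation.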